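Start from the drawings. The diene partner is `C/[CH:5]=[CH:4]/[CH:9]=[CH:2]/C#N` in the cyano member and `C/[CH:5]=[CH:4]/[CH:9]=[CH:2]/Cl` in the chloro member; the other partner is acetaldehyde, `C[CH:1]=[O:3]`, in both. The whole step for the cyano member reads `C/[CH:5]=[CH:4]/[CH:9]=[CH:2]/C#N.C[CH:1]=[O:3]>>C[C@@H:5]1[CH:4]=[CH:9][C@H:2](C#N)[O:3][C@@H:1]1C`. C5 bears a methyl group, C1 bears a methyl group, and the group that is swapped sits directly on C2. C2 is one of the atoms that takes on a new bond: C2-O3 forms, and C5-C1 forms at the far end of the diene. The varied group is thus on a reacting atom, right where the oxygen arrives.

What would one expect from the structures alone? The forecaster reasoned that the diene would supply the electrons and the carbonyl carbon would accept them. It reasoned that positive character would then gather on C2. The forecaster argued that the lone pairs of a chloro group would steady such a charge. A cyano group was expected to do the opposite, and it was also expected to weaken the diene as a supplier of electrons. The forecaster concluded that the chloro member would have the lower barrier.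

For the energies, the level is ωB97M-V/def2-TZVP//B3LYP-D3(BJ)/def2-SVP in the gas phase and the energies are given in electronic energy, unless something else is named; a barrier is counted from the separated molecules. On which member comes first, the blind forecast that the chloro member would have the lower barrier holds: the barrier in electronic energy above the separated molecules at ωB97M-V/def2-TZVP//B3LYP-D3(BJ)/def2-SVP in the gas phase for the chloro member, 26.4 kcal/mol, is lower than that for the cyano member, 30.2 kcal/mol. For the size of the gap, the blind forecast of 4.0 kcal/mol for the gap by which the chloro member would lie below the other, both barriers taken in electronic energy above the separated molecules at ωB97M-V/def2-TZVP//B3LYP-D3(BJ)/def2-SVP in the gas phase, came out 0.2 kcal/mol too large, which counts as a hit. Stated directly, the barrier in electronic energy above the separated molecules at ωB97M-V/def2-TZVP//B3LYP-D3(BJ)/def2-SVP in the gas phase of the chloro member lies 3.8 kcal/mol below that of the cyano member.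

Now the transition states, each a ring of six reacting atoms, endo. A note on terms: by bond order is meant the Wiberg bond order in the IAO basis, at B3LYP-D3(BJ)/def2-SVP. The swapped group stands on C2. The bond to ask about is C2-O3: the share of its change in bond order that C2-O3 has made at the transition state of the chloro member, 33%, is smaller than that at the transition state of the cyano member, 39%. Within one member, at the transition state of the chloro member, C5-C1 is further along than C2-O3. Elsewhere in the ring, the two members are about the same in the C5-C1 distance, the C2-O3 distance and the share of its change in bond order that C5-C1 has made, all at the transition state. As to the place along the path, the transition state is central in both members.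

Where does the step end? In the calculation, the reaction energy in electronic energy between the separate, relaxed molecules of the two sides at ωB97M-V/def2-TZVP//B3LYP-D3(BJ)/def2-SVP in the gas phase for the chloro member, -27.2 kcal/mol, is lower than that for the cyano member, -19.0 kcal/mol.

A final check for my own later use, with the energies taken from the geometry optimisation itself: the barrier in electronic energy above the separated molecules at B3LYP-D3(BJ)/def2-SVP in the gas phase for the cyano member, 25.8 kcal/mol, is higher than that for the chloro member, 21.9 kcal/mol.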